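`CC(=O)c1ccc([C:1](=O)[O:6]/[CH:7]=[CH:5]\[C:2](C)=[O:3])cc1>>CC(=O)c1ccc([C:1](=O)[O:3]/[C:2](C)=[CH:5]\[CH:7]=[O:6])cc1`

`C[C:2](=[O:3])/[CH:5]=[CH:7]\[O:6][C:1](=O)c1ccccc1>>C/[C:2]([O:3][C:1](=O)c1ccccc1)=[CH:5]/[CH:7]=[O:6]`

One class holds both reactions shown: taken from left to right as drawn, either one is a 1,5-shift of an acyl group between the two oxygens of an enol ester of a 1,3-dicarbonyl compound.

In the 4-acetylphenyl member and the phenyl member alike, the single change at the acyl carbon C1 is its oxygen partner: O6 on the left-hand side, O3 on the right-hand side. Each left-hand side is an enol ester in which O6 joins C1 to the alkene carbon C7, while C5, the other alkene carbon, carries the ketone carbon C2 with its oxygen O3 and its methyl group. Each right-hand side is again an enol ester: O3 joins C1 to the alkene carbon C2, which bears the methyl group, and C5, the other alkene carbon, carries the aldehyde carbon C7 with its oxygen O6. The right-hand side has the bond O3-C1, which is absent on the left-hand side, and O6-C1 is gone. C2-C5 rises to a double bond and C7-O6 rises to a double bond, while O3-C2 drops to a single bond and C5-C7 drops to a single bond. The one group changed from member to member is the group on C1: a 4-acetylphenyl group in the 4-acetylphenyl member, a phenyl group in the phenyl member. On both sides of each reaction this ring is bonded directly to C1, an atom whose bonds change. The acetyl group of the 4-acetylphenyl member stands on the ring carbon opposite the one bonded to C1, further off from the atoms whose bonds change.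

Two reaction energies within 1.0 kcal/mol of each other are too close to call; otherwise the more negative one is named as the lower; a reaction energy is, for both members, the difference between the reactant and the product, each at its lowest located minimum, left-hand side subtracted from right-hand side; only the level changes; the reaction energies stay electronic and in the gas phase; reactants and products keep the structures optimised at B3LYP-D3(BJ)/def2-SVP, at whichever level their energy is computed. The 4-acetylphenyl member has a reaction energy of 3.5 kcal/mol at B3LYP-D3(BJ)/def2-SVP, the phenyl member one of 3.5 kcal/mol, one and the same value to the tenth: no lower member is named. For the reaction energy at B3LYP-D3(BJ)/def2-TZVP the calculation returns 4.8 kcal/mol for the 4-acetylphenyl member and 2.8 kcal/mol for the phenyl member, so that the phenyl member lies 2.0 kcal/mol lower. The difference, the phenyl member's reaction energy less the 4-acetylphenyl member's, is itself a reaction energy: that of a formal exchange, the phenyl member's reaction run forwards and the 4-acetylphenyl member's run backwards. As the level changes, the 4-acetylphenyl member's reaction energy shifts by +1.3 kcal/mol, the phenyl member's by -0.7 kcal/mol; with its sign, the difference is 0.0 kcal/mol before and -2.0 kcal/mol after the change, 2.0 kcal/mol apart. In this class, where 309 pairs of 233 reactions are counted, the median sizes are 0.4 kcal/mol for the shift of a reaction energy and 0.2 kcal/mol for the change of a difference; in eight pairs out of ten the change stays at 1.0 kcal/mol or less; ranking is possible at B3LYP-D3(BJ)/def2-SVP for 83 pairs: at B3LYP-D3(BJ)/def2-TZVP the ranking comes out the same in 58, opposite in none, too close to call in 25; this pair is one of the pairs counted for the class. For a pair of the class that was not counted, the difference at B3LYP-D3(BJ)/def2-SVP is kept as the estimate at B3LYP-D3(BJ)/def2-TZVP, with 1.0 kcal/mol either way covering eight cases out of ten; in 58 of the 83 ranked pairs the lower member stays the same; a difference changes by 0.2 kcal/mol in the median, a reaction energy on its own shifts by 0.4 kcal/mol: at least twice as much; what is measured is the change of level, not the error of either level. This pair: a change of 2.0 kcal/mol in the difference, outside the 1.0 kcal/mol that covers eight pairs in ten; and a ranking is possible at B3LYP-D3(BJ)/def2-TZVP (the phenyl member lower) but not at B3LYP-D3(BJ)/def2-SVP.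

How often such an estimate holds was counted on some computed cases of the class; for further cases it may hold less often.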